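`C[C:8]#[N+:2][CH2-:9].COC(=O)O[CH:3]=[CH2:7]`

How high is the barrier of this step, when one saddle point seems to carry so many different numbers?

Let us take it slowly and start with the drawing. In the nitrile ylide, C8 carries a methyl group and is joined to N2, and N2 is joined to C9, a bare methylene end with a formal negative charge. In the alkene, C3 carries the oxygen of the methyl carbonate group, and its double-bond partner C7 is a plain methylene end. Here is the step: `C[C:8]#[N+:2][CH2-:9].COC(=O)O[CH:3]=[CH2:7]>>COC(=O)O[C@H:3]1[CH2:9][N:2]=[C:8](C)[CH2:7]1`. The step drawn here, read from left to right, is a 1,3-dipolar cycloaddition of a nitrile ylide to an alkene. The bonds C8-C7 and C9-C3 form. The ring of the drawn product has five atoms and one carbon-nitrogen double bond.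

What might one expect from these structures alone? The forecaster reasoned that nitrile ylides are among the most reactive dipoles. The forecaster judged that the oxygen on the alkene would leave only a moderate orbital match, and it expected a barrier somewhat above that of an activated alkene yet still low. The forecaster expected a strongly negative reaction energy, since the dipole should lose its charge-separated character and two new carbon-carbon single bonds should form in a ring.

Now for the calculation. What follows is electronic energy at ωB97M-V/def2-TZVP on geometries from B3LYP-D3(BJ)/def2-SVP in the gas phase, with each barrier counted from the separated molecules, wherever nothing else is named. The calculation finds a 6.0 kcal/mol barrier above the separated molecules, in electronic energy at ωB97M-V/def2-TZVP//B3LYP-D3(BJ)/def2-SVP in the gas phase. The blind forecast of 9.0 kcal/mol for the barrier in electronic energy above the separated molecules at ωB97M-V/def2-TZVP//B3LYP-D3(BJ)/def2-SVP in the gas phase turned out 3.0 kcal/mol too high.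

That bare electronic value is where the ladder of energies starts, so let us climb it one rung at a time. Zero-point energy is the vibrational energy that a molecule keeps even at absolute zero. With that term included, the saddle point shows a 7.0 kcal/mol barrier above the separated molecules, in electronic energy with zero-point energy at ωB97M-V/def2-TZVP//B3LYP-D3(BJ)/def2-SVP in the gas phase. Enthalpy then gives a 6.5 kcal/mol barrier above the separated molecules, in enthalpy at ωB97M-V/def2-TZVP//B3LYP-D3(BJ)/def2-SVP in the gas phase. For free energy, the step has an 18.9 kcal/mol barrier above the separated molecules, in free energy (harmonic, 1 atm) at ωB97M-V/def2-TZVP//B3LYP-D3(BJ)/def2-SVP in the gas phase. Low modes treated after Grimme give a 19.8 kcal/mol barrier above the separated molecules, in free energy (low modes after Grimme, 1 atm) at ωB97M-V/def2-TZVP//B3LYP-D3(BJ)/def2-SVP in the gas phase. The standard state comes next, and the harmonic treatment gives a 17.0 kcal/mol barrier above the separated molecules, in free energy (harmonic, 1 M) at ωB97M-V/def2-TZVP//B3LYP-D3(BJ)/def2-SVP in the gas phase. The low modes after Grimme, at that same standard state, give a 17.9 kcal/mol barrier above the separated molecules, in free energy (low modes after Grimme, 1 M) at ωB97M-V/def2-TZVP//B3LYP-D3(BJ)/def2-SVP in the gas phase.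

Now hold the structures fixed and change the method. Keeping the structures of the saddle point and of the minima on both sides as B3LYP-D3(BJ)/def2-SVP gave them, the barrier in electronic energy above the separated molecules in the gas phase is 3.2 kcal/mol at B3LYP-D3(BJ)/def2-SVP, 8.0 kcal/mol at B3LYP/6-31G(d), 3.3 kcal/mol at M06-2X/6-31G(d), 5.9 kcal/mol at M06-2X/def2-TZVP and 6.0 kcal/mol at ωB97M-V/def2-TZVP. Taken one at a time, in electronic energy in the gas phase, the change from B3LYP-D3(BJ)/def2-SVP to B3LYP/6-31G(d)//B3LYP-D3(BJ)/def2-SVP raises the barrier, counted from the separated molecules, by 4.8 kcal/mol. Next, in electronic energy in the gas phase, the change from B3LYP-D3(BJ)/def2-SVP to M06-2X/6-31G(d)//B3LYP-D3(BJ)/def2-SVP moves the barrier, counted from the separated molecules, by 0.1 kcal/mol: the two values count as about the same. Then, in electronic energy in the gas phase, the change from B3LYP-D3(BJ)/def2-SVP to M06-2X/def2-TZVP//B3LYP-D3(BJ)/def2-SVP raises the barrier, counted from the separated molecules, by 2.7 kcal/mol.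

Where does the step lead? The path spans a reaction energy of -74.6 kcal/mol between the minima at the two ends of the path, in electronic energy at ωB97M-V/def2-TZVP//B3LYP-D3(BJ)/def2-SVP in the gas phase. It also shows a reaction energy of -64.9 kcal/mol between the minima at the two ends of the path, in electronic energy at B3LYP-D3(BJ)/def2-SVP in the gas phase. The two sides have a reaction energy of -80.5 kcal/mol between the separate, relaxed molecules of the two sides, in electronic energy at ωB97M-V/def2-TZVP//B3LYP-D3(BJ)/def2-SVP in the gas phase. The blind forecast of -62.0 kcal/mol for the reaction energy in electronic energy between the separate, relaxed molecules of the two sides at ωB97M-V/def2-TZVP//B3LYP-D3(BJ)/def2-SVP in the gas phase turned out 18.5 kcal/mol too high.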